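`CN1CCN(Cc2[c:5](C)[n:9](-[c:4]3ccc(F)c[cH:6]3)[c:7](-[c:12]3[c:3]([Cl:10])cc(Cl)c[cH:8]3)[cH:11]2)CC1`

Start at the far end of the drawing, at the methyl group on the piperazine ring. Cross that ring to its other nitrogen, and a methylene carbon carries you onto a pyrrole ring. Go round the pyrrole: first the carbon bearing the methylene, then C5 with its methyl group, then N9 with a fluorophenyl ring attached through C4, then C7, then C11 with its hydrogen H11. At C7 you leave the pyrrole along C12-C7 and enter a dichlorophenyl ring, where Cl10 sits on C3 and H8 sits on C8.

The motion is the passage of two joined aromatic rings through a common plane.

Where do the numbers in this walk come from? Behind both energies and geometries stands a neural network potential, OrbMol v2.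

Which atoms stand beside the axis? Of the four atoms beside the axis, C3 bears a chlorine, C8 bears a hydrogen, N9 bears an aryl ring and C11 bears a hydrogen. Which of them meet during the passage? In the flat form C3 lines up with C11, and C8 with N9. How far does the axis turn? At the saddle point the twist about C12-C7 comes to 0°; it is about 60° before the turn and about 60° after the turn.

What happens along each edge? Where C3 passes C11, the nearest approach is Cl10···H11 at 2.38 Å. On the edge where C8 faces N9, the closest contact at the transition state is H8···C4 at 2.19 Å. The angle C8-C12-C7 reads 122° at the saddle, against 120° before the turn and 120° after the turn. Does anything else move? The group joined through N9-C4 turns as well.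

What stands behind the source of these numbers? The potential approximates ωB97M-V/def2-TZVPD.

What does the passage cost? Gas-phase electronic energy is meant, counted from the starting minimum, if nothing else is said.

The saddle point sits at a barrier of 7.8 kcal/mol in electronic energy, and the same passage carries 8.8 kcal/mol as the free energy of activation at 298 K (Grimme's treatment of low modes).

The path began from a single starting conformer.

Where does the walk end? The end lies at 0.2 kcal/mol in electronic energy against the start, which counts as level. In free energy at 298 K the end lies at 0.0 kcal/mol against the start.

Which passage remains open?

The passage with C3 facing N9 was not computed.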